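What actually happens, bond by bond, in this reaction: `C/[N+:2]([CH2-:9])=[CH:3]/[C:8](C)=O.C[N:1]=[CH2:4]>>C[N:2]1[CH2:9][N:1](C)[CH2:4][C@H:3]1[C:8](C)=O`?

Let us start with what the drawing shows, and take each molecule in turn. In `C/[N+:2]([CH2-:9])=[CH:3]/[C:8](C)=O` the atom N2 carries a positive formal charge and a methyl group. N2 is joined to C9, a methylene carbon with a negative formal charge, and it has a double bond to C3, a carbon with one hydrogen. C3 also bears C8, the carbonyl carbon of an acetyl group. C9 and C3 are therefore the two ends of a three-atom unit with N2 in the middle. In `C[N:1]=[CH2:4]` the reacting atoms are N1, which carries a methyl group, and C4, a methylene carbon, and these two are joined by a double bond.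

Now compare the two sides of the arrow. The product `C[C:8](=O)[C@@H:3]1[CH2:4][N:1](C)[CH2:9][N:2]1C` holds a five-membered ring and has no formal charges. Its ring runs from N2 to C9, on to N1, on to C4, on to C3 and back to N2. C9 of the one molecule is joined to N1 of the other in a new bond, and C3-C4 is the second new bond. C4-N1 drops to a single bond, and so does N2-C3. The acetyl group stays on C3, and each of the two nitrogens keeps its methyl group.

The step drawn here, read from left to right, is a 1,3-dipolar cycloaddition of an azomethine ylide to an imine.

Two things stay open: where the transition state lies on the path, and in what order C3-C4 and C9-N1 change. For the path itself we turn to the calculation, where the level is B3LYP-D3(BJ)/def2-SVP in the gas phase, the energies are given in electronic energy and a barrier is counted from the complex of the two partners, unless something else is named. In what comes next, by bond order is meant the Wiberg bond order in the IAO basis.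

Keep your eye on C3-C4 and C9-N1. 25% into the stretch of the path in which the bonds change, the electronic energy at B3LYP-D3(BJ)/def2-SVP in the gas phase stands at 7.3 kcal/mol above the complex of the two partners; C3-C4 is 2.75 Å long (bond order 0.12), C9-N1 is 2.20 Å long (0.23).

Where does the transition state lie? The transition state is reached at 36% of the stretch of the path in which the bonds change. The two forming bonds have made 31% of their change in bond order at the transition state, on average: by that measure (under 40% early, over 60% late) it is early; where it lies on the way, in per cent of the stretch, is another measure. The climb to it comes out as a barrier that comes to 8.8 kcal/mol in electronic energy above the complex of the two partners at B3LYP-D3(BJ)/def2-SVP in the gas phase. Beside it stands a barrier that comes to 10.5 kcal/mol in electronic energy above the complex of the two partners at ωB97M-V/def2-TZVP//B3LYP-D3(BJ)/def2-SVP in the gas phase.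

Do C3-C4 and C9-N1 change together or one after the other? Along the path C9-N1 changes before C3-C4. C9-N1 reaches half of its change at 39% of the stretch of the path in which the bonds change, and C3-C4 reaches half of its change at 70% of that stretch. The path runs in two stages through a single transition state, with no minimum between them.

Return now to C3-C4 and C9-N1. 99% into the stretch of the path in which the bonds change, the electronic energy at B3LYP-D3(BJ)/def2-SVP in the gas phase stands at 22.9 kcal/mol below the complex of the two partners; C3-C4 is 1.66 Å long (bond order 0.89), C9-N1 is 1.46 Å long (0.99). From the point at 99% of that stretch the energy has 8.3 kcal/mol yet to fall to the minimum at the product end of the path. The calculation gives a -31.2 kcal/mol reaction energy in electronic energy between the minima at the two ends of the path at B3LYP-D3(BJ)/def2-SVP in the gas phase.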